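`C[N+:1]([B-:9](F)(F)[CH2:6][C:8](c1ccc(Br)cc1)=[CH2:2])=[CH2:4]>>C[N:1]([B:9](F)F)[CH2:4][CH2:2][C:8](c1ccc(Br)cc1)=[CH2:6]`

`C[N+:1]([B-:9](F)(F)[CH2:6][C:8](c1cccc(C#N)c1)=[CH2:2])=[CH2:4]>>C[N:1]([B:9](F)F)[CH2:4][CH2:2][C:8](c1cccc(C#N)c1)=[CH2:6]`

Each of the two reactions drawn here, read from left to right, is a transfer of the allyl group from boron to the imine carbon within the adduct of an allylborane with an imine, over a ring of six, giving an aminoborane.

One thing differs between the two drawings: the aryl group on C8. The 4-bromophenyl member has a bromine para to the ring carbon attached to C8, and the 3-cyanophenyl member has a cyano group meta to that carbon. The rest is shared, so one description does for both. Each reactant has a four-coordinate boron, B9, bearing two fluorines, C6 of the allyl chain, and N1. N1 carries a methyl group and is double-bonded to C4, the imine carbon, with a formal plus on N1 and a formal minus on B9. Along the allyl chain, C6 is joined to C8, and C8 is double-bonded to the terminal methylene C2.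

In both reactions C2-C4 forms and C6-B9 breaks. C2-C8 drops to a single bond, C8-C6 rises to a double bond, and N1-C4 drops to a single bond. N1 and B9 stay linked in the drawings, and their formal charges are gone in the products. C8 belongs to neither the bond that forms nor the bond that breaks, but it is bonded to C2 and to C6. The aryl group therefore sits next to the atoms that gain and lose a bond, and its bromine or cyano substituent lies further off on the ring. Each product is an aminoborane: B9 is three-coordinate, with two fluorines and N1. N1 carries the methyl group and C4, C4 is joined to C2, and C2 to C8, which holds the aryl group and the terminal methylene C6.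

Electronic energy and the gas phase apply to every barrier here; the zero of both barriers is the reactant at its lowest located minimum; the geometries come from B3LYP-D3(BJ)/def2-SVP for both levels; gaps of 1.0 kcal/mol or less are left uncalled.

The 4-bromophenyl member's barrier stands at 11.8 kcal/mol and the 3-cyanophenyl member's at 13.6 kcal/mol at B3LYP-D3(BJ)/def2-SVP, a gap of 1.8 kcal/mol with the 4-bromophenyl member as the lower.

At B3LYP-D3(BJ)/def2-TZVP, the 4-bromophenyl member has a barrier of 13.3 kcal/mol and the 3-cyanophenyl member one of 14.6 kcal/mol: the 4-bromophenyl member has the lower barrier, by 1.3 kcal/mol.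

With the change of level the 4-bromophenyl member's barrier moves by +1.5 kcal/mol and the 3-cyanophenyl member's by +1.0 kcal/mol; taken as the 3-cyanophenyl member's barrier less the 4-bromophenyl member's, the gap is +1.8 kcal/mol at B3LYP-D3(BJ)/def2-SVP and +1.3 kcal/mol at B3LYP-D3(BJ)/def2-TZVP, a move of 0.5 kcal/mol.

For the 101 pairs counted in this class, which 97 reactions make up, by size, the median move is 1.5 kcal/mol for a barrier and 0.3 kcal/mol for a gap, and eight gaps of ten move by 0.5 kcal/mol or less; the order that is called at B3LYP-D3(BJ)/def2-SVP, in 71 pairs, stands at B3LYP-D3(BJ)/def2-TZVP in 66, is turned round in none and is too close to call in 5; the count takes in this pair too.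

With a further pair of the class in view, the gap at B3LYP-D3(BJ)/def2-TZVP is estimated as the gap at B3LYP-D3(BJ)/def2-SVP, plus or minus 0.5 kcal/mol in eight cases of ten; against a gap's 0.3 kcal/mol, a barrier's own median move is 1.5 kcal/mol: twice as much or more; how true either level is lies outside these numbers.

This pair's own move of the gap, 0.5 kcal/mol, lies within the 0.5 kcal/mol that covers eight cases of ten; the pair's order holds: the 4-bromophenyl member has the lower barrier at B3LYP-D3(BJ)/def2-SVP and at B3LYP-D3(BJ)/def2-TZVP.

How often such an estimate holds was counted on some computed cases of the class; for further cases it may hold less often.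

The members are compared by their boat transition states, and the chair ones are left out.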